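State where, along the step `c1ccc([C:3]#[N+:2][CH2-:8])cc1.c1cc(C[C:1]#[CH:7])co1>>c1ccc([C:3]2=[N:2][CH2:8][C:1](Cc3ccoc3)=[CH:7]2)cc1`, the transition state lies, how high the barrier stands and what the reaction energy is.

One partner is `c1ccc([C:3]#[N+:2][CH2-:8])cc1`. A phenyl ring sits on C3. C3 is joined to N2 by a triple bond as drawn, and N2 carries the positive formal charge. N2 is bonded to C8, a methylene end that carries the negative formal charge. C3 and C8 are thus the two outer atoms of the chain C3, N2, C8. The other partner is `c1cc(C[C:1]#[CH:7])co1`, a terminal alkyne. C7 bears one hydrogen and is triple-bonded to C1. C1 bears a methylene group, and that group links the alkyne to a furan ring at one of the ring's beta carbons.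

The product is `C1=C(Cc2ccoc2)CN=C1c1ccccc1`. It holds a five-membered ring with one nitrogen in it, and the phenyl ring and the furan ring both stay outside that ring as substituents.

Two bonds form, C3-C7 and C8-C1. C7-C1, a triple bond in the alkyne, is drawn as a double bond in the product, and C3-N2 likewise goes from a triple to a double bond. There C8 is a ring methylene between N2 and C1, and C3 keeps its phenyl ring.

The step drawn here, read from left to right, is a 1,3-dipolar cycloaddition of a nitrile ylide to an alkyne.

For the energies that come, here the level is B3LYP-D3(BJ)/def2-SVP in the gas phase, energies are told in electronic energy and a barrier is measured from the complex of the two partners, save where something else is named. For the bonds, the charges are IAO charges and the bond orders are of Wiberg's kind, in the IAO basis. The path runs in one stage.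

Take the pair C3-C7 and C8-C1: the point at 25% of the stretch of the path in which the bonds change has an electronic energy at B3LYP-D3(BJ)/def2-SVP in the gas phase of 10.5 kcal/mol above the complex of the two partners, with 2.48 Å for C3-C7 (bond order 0.18), 2.57 Å for C8-C1 (0.16).

Where does the transition state lie? The transition state lies at 28% of the stretch of the path in which the bonds change.

How high is the barrier? For this saddle point the calculation finds a barrier of 10.6 kcal/mol above the complex of the two partners, in electronic energy at B3LYP-D3(BJ)/def2-SVP in the gas phase. Beside it stands a barrier of 12.5 kcal/mol above the complex of the two partners, in electronic energy at ωB97M-V/def2-TZVP//B3LYP-D3(BJ)/def2-SVP in the gas phase.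

Is this transition state early or late? At the transition state the two forming bonds stand, on average, at 19% of their change in bond order; under 40% counts as early and over 60% as late, so it is early; the per cent of the stretch measures something else, the place on the way.

Beyond the saddle point, look again at C3-C7 and C8-C1: the point at 75% of the stretch of the path in which the bonds change has an electronic energy at B3LYP-D3(BJ)/def2-SVP in the gas phase of 30.1 kcal/mol below the complex of the two partners, with 1.98 Å for C3-C7 (bond order 0.81), 1.79 Å for C8-C1 (0.86).

The point at 75% of that stretch is not the path's end: its energy stands 60.5 kcal/mol above the minimum at the product end of the path. The step has a reaction energy that comes to -90.6 kcal/mol between the minima at the two ends of the path, in electronic energy at B3LYP-D3(BJ)/def2-SVP in the gas phase.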